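A: In `COC(OC)OC(=O)[N:4]=[S@:2](C)[CH2:5][CH3:7]>>[CH2:7]=[CH2:5].COC(OC)OC(=O)[NH:4][S:2]C`, which bonds have to be made and which have to be broken?

B: H7-N4 has to be made, while H7-C7 and C5-S2 have to be broken. The step drawn here, read from left to right, is a syn elimination of a sulfilimine over five centres, the nitrogen taking the beta hydrogen, giving an alkene and a sulfenamide.

Take the left side, which holds one molecule, a sulfilimine with the sulfur S2 at its centre. S2 carries a methyl group, an ethyl group made of C5 and C7, and a double bond to N4. Within the ethyl group, C5 is the methylene end joined to S2, and C7 is the methyl end that holds H7. S2 is drawn with a defined configuration. N4 carries a carbonyl group, and the single-bonded oxygen of that group is joined to a carbon bearing one hydrogen and two methoxy groups.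

The right side holds two molecules. One is ethene, made of C5 and C7 with their hydrogens, and in it C7-C5 rises to a double bond. The other is the sulfenamide, where the link between sulfur and nitrogen is drawn single. In this molecule N4 has three neighbours, namely the former H7, S2 and the carbonyl carbon, and S2 has two, namely N4 and its methyl group.

All energies are electronic energies in the gas phase; the geometries come from B3LYP-D3(BJ)/def2-SVP and stay the same at both levels; reaction energies are differences between the separate, relaxed molecules of the two sides. For this step the calculation gives a reaction energy of -2.4 kcal/mol at M06-2X/def2-TZVP and of -1.4 kcal/mol at ωB97M-V/def2-TZVP, a shift of +1.0 kcal/mol. For this class (95 counted steps), the shift has its median at +1.0 kcal/mol; +0.6 kcal/mol to +1.4 kcal/mol holds eight of ten; among those counted, this step lies inside that span. Given a further step of the class, the estimate of the reaction energy at ωB97M-V/def2-TZVP is the value at M06-2X/def2-TZVP plus 1.0 kcal/mol; 0.4 kcal/mol is the margin, as far as that span reaches from the median; the margin is on the shift between the two levels alone, not on how accurate either level is. Worked on this step, -2.4 kcal/mol plus 1.0 kcal/mol makes -1.4 kcal/mol: the value at ωB97M-V/def2-TZVP, to the tenth; without the median shift the two values lie 1.0 kcal/mol apart.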